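Two substituents mark this five-membered ring, `C[C@@H:3]1[CH:4]=[C:8](c2ccc(Br)cc2)[CH2:9][C:2]1=[O:7]`: a methyl group on C3 and a bromophenyl group on C8. C3 stands next to the carbonyl carbon C2, which bears O7. On the other side of C2 lies C9, a methylene, and C9 is bonded to C8. C8 is joined by a double bond to C4, a ring carbon bearing one hydrogen, and C4 is bonded to C3, which closes the ring. The carbonyl carbon thus has a methyl-bearing carbon on one side and a methylene on the other, and the aryl-bearing C8 is bonded directly to C9 and separated from C3 by C4.

The step as drawn is `C[C@@H:3]1[CH:4]=[C:8](c2ccc(Br)cc2)[CH2:9][C:2]1=[O:7]>>C/[CH:3]=[CH:4]/[C:8](c1ccc(Br)cc1)=[CH2:9].[C-:2]#[O+:7]`. As drawn, from left to right, this step is a cheletropic loss of carbon monoxide from a cyclic ketone to a diene.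

Reading the two sides against each other, C3-C2 and C9-C2 break, and C2 leaves the ring with O7 as carbon monoxide, drawn with a triple bond and a formal charge on each atom. The ketone carbon is the only ring carbon that leaves, and the other four stay bonded in sequence as an open chain. In that chain C3-C4 rises to a double bond, C8-C9 rises to a double bond, and C4-C8 drops to a single bond. The methyl group stays on C3 and the bromophenyl group stays on C8, and both substituents remain on the diene, one on a terminal carbon and one on an inner carbon.

From the structures one would expect a single transition state and a single stage, with no intermediate along the way. The forecaster pictured the terminal carbons rotating outward as the carbon monoxide slides away. The forecaster reasoned that the two bonds to C2 would differ. It reasoned that the methyl group on C3 would make C3-C2 the weaker bond and would stabilise the character developing at that carbon. The forecaster expected C3-C2 to lengthen first and C9-C2 to follow. The transition state should have both bonds to C2 stretched and should lie roughly midway between reactant and product. The forecaster reasoned that the barrier would be high, and that the methyl and aryl groups should trim it.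

The calculation traces the step from the reactant end to the product end. In what comes next, energies are given in electronic energy at B3LYP-D3(BJ)/def2-SVP in the gas phase, unless something else is named, and a barrier is counted from the minimum at the reactant end of the path. For the bonds, charges are IAO charges and bond orders are Wiberg bond orders in the IAO basis. The blind forecast that the path would run in one stage holds: the path has a single stage.

The pair of bonds to C2 is the thing to watch along this path. 3% into the stretch of the path in which the bonds change, the electronic energy at B3LYP-D3(BJ)/def2-SVP in the gas phase stands at 20.9 kcal/mol above the minimum at the reactant end of the path; C3-C2 is 1.64 Å long (bond order 0.87), C9-C2 is 1.56 Å long (0.93).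

Where does the transition state lie? The transition state lies at 54% of the stretch of the path in which the bonds change. The same two bonds can be read there. 54% into the stretch of the path in which the bonds change, the electronic energy at B3LYP-D3(BJ)/def2-SVP in the gas phase stands at 52.9 kcal/mol above the minimum at the reactant end of the path; C3-C2 is 2.19 Å long (bond order 0.36), C9-C2 is 2.05 Å long (0.45). In energy, the climb to that point comes out as a barrier in electronic energy above the minimum at the reactant end of the path at B3LYP-D3(BJ)/def2-SVP in the gas phase that comes to 52.9 kcal/mol. Beside it stands a barrier in electronic energy above the minimum at the reactant end of the path at ωB97M-V/def2-TZVP//B3LYP-D3(BJ)/def2-SVP in the gas phase that comes to 54.8 kcal/mol. The blind forecast of 44.0 kcal/mol for the barrier in electronic energy above the minimum at the reactant end of the path at B3LYP-D3(BJ)/def2-SVP in the gas phase was 8.9 kcal/mol too low. As to where the saddle point sits, the blind forecast that the transition state would be central holds: judged by how far the bond changes have come, the transition state is central.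

The two bonds to C2 can also be taken singly. C3-C2 is half changed at 46% of the stretch of the path in which the bonds change. C9-C2 is half changed at 52% of that stretch. The sequence: the blind forecast that C3-C2 would change before C9-C2 along the path has the numbers leaning in its favour: they put C3-C2 ahead, though not by enough on every measure for a firm call.

One more look at the same pair belongs to the far side of the saddle point, at the last point told here. 98% into the stretch of the path in which the bonds change, the electronic energy at B3LYP-D3(BJ)/def2-SVP in the gas phase stands at 37.1 kcal/mol above the minimum at the reactant end of the path; C3-C2 is 2.65 Å long (bond order 0.05), C9-C2 is 2.65 Å long (0.06). The point at 98% of that stretch is not the path's end: its energy stands 8.0 kcal/mol above the minimum at the product end of the path. The step carries a 29.1 kcal/mol reaction energy in electronic energy between the minima at the two ends of the path at B3LYP-D3(BJ)/def2-SVP in the gas phase. For steps of this kind the more reliable ωB97M-V/def2-TZVP puts the reaction energy about 4 kcal/mol lower than B3LYP-D3(BJ)/def2-SVP does, which would make it about +25 kcal/mol for this step.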